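Student: Given this nitrile ylide and this carbonyl compound, what do the drawings show, and what margin do I keep on a further step of the same class?

Tutor: Start with the groups at the reacting atoms. In `FC(F)[C:4](C1CC1)=[O:9]` the carbonyl carbon C4 carries a difluoromethyl group and a cyclopropyl ring, and O9 is its carbonyl oxygen. In `[CH:1]#[N+:8][CH2-:2]` the carbon C1 bears one hydrogen and is triply bonded to N8, which has a formal positive charge, and N8 is joined to C2, a methylene end with a formal negative charge. The product is `FC(F)[C@@:4]1(C2CC2)[CH:1]=[N:8][CH2:2][O:9]1`. As drawn, from left to right, this step is a 1,3-dipolar cycloaddition of a nitrile ylide to a carbonyl group. Two bonds form: C1-C4 joins the hydrogen-bearing carbon of the ylide to the carbonyl carbon, and C2-O9 joins the methylene end to the carbonyl oxygen. C4-O9 drops to a single bond. The carbon-nitrogen triple bond of the ylide appears as a double bond on the product side. The product is a neutral five-membered ring of C4, C1, N8, C2 and O9, and it holds one nitrogen and one oxygen. C4 now bears four different groups, and the drawing gives that centre one definite configuration. Each reaction energy is taken between the separate, relaxed molecules of the two sides; one set of geometries, optimised at B3LYP-D3(BJ)/def2-SVP, serves both levels; the comparison is of electronic energies in the gas phase. At B3LYP/def2-SVP this step's reaction energy is -48.9 kcal/mol; at B3LYP-D3(BJ)/def2-SVP it is -55.2 kcal/mol; the shift is -6.3 kcal/mol. Among the 51 steps counted for this class, the shift has its median at -7.0 kcal/mol; -8.4 kcal/mol to -4.8 kcal/mol holds eight of ten; among those counted, this step lies inside that span. For a further step of this class, the estimate of the reaction energy at B3LYP-D3(BJ)/def2-SVP is the value at B3LYP/def2-SVP less 7.0 kcal/mol, allowing 2.2 kcal/mol, as far as that span reaches from the median; the margin is on the shift between the two levels alone, not on how accurate either level is. This step by the rule: -48.9 kcal/mol less 7.0 kcal/mol comes to -55.9 kcal/mol, against -55.2 kcal/mol at B3LYP-D3(BJ)/def2-SVP; the difference, 0.7 kcal/mol, is inside the margin.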